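Faced with `CC(=O)[C:2]([CH:5]=[CH2:8])=[CH2:7].C[N:9]=[O:3]>>CC(=O)[C:2]1=[CH:5][CH2:8][N:9](C)[O:3][CH2:7]1`, the forecaster thought at once of a six-membered ring closing through two new bonds. The step drawn here, read from left to right, is a hetero-Diels-Alder reaction of a diene with a heterodienophile. Partner A is `[CH2:8]=[CH:5][C:2](=[CH2:7])C(C)=O`, which bears C2, C5, C7 and C8, and partner B is `C[N:9]=[O:3]`, which bears O3 and N9.

What can be read off with no calculation at all? C8-N9 and C7-O3 form, C5-C2 rises to a double bond, C8-C5 and C2-C7 drop to single bonds, and N9-O3 drops to a single bond. C8 ends the plain vinyl arm of partner A, and C7 is the methylene end attached to C2, the carbon that bears the acetyl group. Nothing in the drawing says how far each of these changes has gone at the saddle point, or what the passage costs, so the forecaster had to reason.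

The forecaster reasoned that C8 was the more electron-rich end of the diene. It argued that C7 was the more electron-poor end because it stood next to the acetyl-bearing carbon. It thought N9 the more polarizable end of partner B. C8-N9 should be clearly more developed at the transition state, and C7-O3 should trail it at a noticeably greater length. The forecaster argued that the acetyl group would raise the barrier somewhat above that of a plain hydrocarbon diene. It thought the weak and polar nitrogen-oxygen double bond would keep the addition facile all the same. The forecaster judged that an exothermic closure with only partial bond formation would give a central transition state.

Each of these claims needs its own test, and the shape of the path comes before any of them. Does one saddle point join the two sides? The path runs in two stages through a single transition state, with no minimum between them, and the saddle point carries a single imaginary frequency of 379i cm-1.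

How long is the new bond to nitrogen there? The optimised structure has C8-N9 measuring 1.93 Å at the transition state. The forecast of 2.10 Å for C8-N9 is 0.17 Å longer than the calculated value.

And the new bond to oxygen? The same structure has C7-O3 measuring 2.55 Å. The forecast of 2.30 Å for C7-O3 is 0.25 Å shorter than the calculated value. For scale, the other end of the path has C8-N9 measuring 1.46 Å at the product end of the path and C7-O3 measuring 1.42 Å.

A length alone leaves open how much bonding exists, so the next thing to ask for is a bond order. Bond orders are Wiberg bond orders in the IAO basis and charges are IAO charges, at B3LYP-D3(BJ)/def2-SVP. The bond order of C8-N9 at the transition state, 0.45, is larger than that of C7-O3, 0.15. Measured against the product, C8-N9 has covered 44% of the way to its product bond order at the transition state, and C7-O3 has covered 15% of the way to its product bond order. The two forming bonds have made 29% of their change in bond order on average. The blind forecast that the transition state would be central does not hold: this is an early transition state.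

What of the bonds that were there from the start? Within partner A the saddle point has C5-C2 with a bond order of 1.22 at the transition state, C8-C5 with a bond order of 1.42 and C2-C7 with a bond order of 1.63. In partner B it has N9-O3 with a bond order of 1.61.

Which motion carries the reaction across the saddle point? Of the stretching of the two forming bonds in the imaginary mode, C8-N9 makes up 97%. Along the path C8-N9 changes before C7-O3.

That leaves the energy, and a sceptic wants its terms fixed before any figure. Unless something else is named, an energy here is an electronic energy at ωB97M-V/def2-TZVP on geometries from B3LYP-D3(BJ)/def2-SVP in the gas phase, and a barrier is counted from the separated molecules. What does reaching this geometry cost each partner? The electronic distortion energy of partner B at B3LYP-D3(BJ)/def2-SVP in the gas phase, 2.1 kcal/mol, is smaller than that of partner A, 8.7 kcal/mol. Against that cost stands an electronic interaction energy of -10.0 kcal/mol between the two distorted partners at the transition state at B3LYP-D3(BJ)/def2-SVP in the gas phase. What does the whole step deliver? The calculation arrives at a reaction energy in electronic energy between the separate, relaxed molecules of the two sides at ωB97M-V/def2-TZVP//B3LYP-D3(BJ)/def2-SVP in the gas phase that comes to -40.5 kcal/mol.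

How high, finally, is the barrier, and how much does it depend on the method? Keeping the structures of the saddle point and of the minima on both sides as B3LYP-D3(BJ)/def2-SVP gave them, the barrier in electronic energy above the separated molecules in the gas phase is 8.4 kcal/mol at M06-2X/def2-TZVP, 7.3 kcal/mol at ωB97X-D/6-311+G(d,p), 8.8 kcal/mol at ωB97X-D/def2-TZVP and 9.6 kcal/mol at ωB97M-V/def2-TZVP. The blind forecast of 12.0 kcal/mol for the barrier in electronic energy above the separated molecules at ωB97M-V/def2-TZVP//B3LYP-D3(BJ)/def2-SVP in the gas phase lies 2.4 kcal/mol over the calculated value.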